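How do I read this step from its structures, and how far does its barrier move between two kinds of calculation?

Start with the groups on the reacting atoms, in the reaction as drawn: `C[N-:7][N+:9]#[C:1]C(F)(F)F.CO/[CH:2]=[CH:3]/C>>CO[C@@H:2]1[N:7](C)[N:9]=[C:1](C(F)(F)F)[C@H:3]1C`.

The step drawn here, read from left to right, is a 1,3-dipolar cycloaddition of a nitrile imine to an alkene.

Take the left-hand molecule, `C[N-:7][N+:9]#[C:1]C(F)(F)F`. Its reacting atoms run N7, N9, C1 in a row. N7 carries a methyl group and the formal negative charge, N9 carries the formal positive charge and no substituent, and C1 carries a trifluoromethyl group.

In the partner, `CO/[CH:2]=[CH:3]/C`, C2 and C3 are the two carbons of the double bond. C2 bears a methoxy group, attached through its oxygen, and one hydrogen. C3 bears a methyl group and one hydrogen. The methoxy and methyl groups stand trans across the double bond as drawn.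

Two bonds form. C1-C3 joins the carbon with the trifluoromethyl group to the alkene carbon with the methyl group. N7-C2 joins the nitrogen with the methyl group to the alkene carbon with the methoxy group. C3-C2 drops to a single bond. C1-N9 drops from the triple bond drawn in the reactant to a double bond. N7 and N9 are joined by a single line on both sides of the arrow. At the saddle point the reacting atoms form a ring of five atoms.

The product, `CO[C@H:2]1[C@H:3](C)[C:1](C(F)(F)F)=[N:9][N:7]1C`, holds a new five-membered ring of two nitrogens and three carbons, carries no formal charges, and has stereocentres at C2 and C3.

Counted from the complex of the two partners: electronic energies, gas phase, geometries from B3LYP-D3(BJ)/def2-SVP throughout.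

Counted from the separated molecules this step's barrier at M06-2X/def2-TZVP is 8.0 kcal/mol: the two first bind to a complex 4.4 kcal/mol below them, and it is from that complex that the climb to the saddle point starts; so the barriers here count from it.

At M06-2X/def2-TZVP this step's barrier is 12.4 kcal/mol, at ωB97M-V/def2-TZVP 11.1 kcal/mol: a move by -1.3 kcal/mol.

In its class, 285 steps computed alike, the same change comes to -1.0 kcal/mol in the median and to between -1.4 kcal/mol and -0.5 kcal/mol in eight of ten: this step lies inside that span.

The barrier at M06-2X/def2-TZVP with the class's median added came within 0.5 kcal/mol of the barrier at ωB97M-V/def2-TZVP in eight of ten or more of these steps: allow for as much on a next step of the class.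

On this step itself 12.4 kcal/mol with the median added gives 11.4 kcal/mol, 0.3 kcal/mol from the 11.1 kcal/mol at ωB97M-V/def2-TZVP: within that allowance; taken as it is, the barrier at M06-2X/def2-TZVP misses that at ωB97M-V/def2-TZVP by 1.3 kcal/mol; this step is itself among the 285 steps counted.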